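`CC(N)(O[CH:3](C)C)[C:1](C)=[O:8]`

Four atoms make up the ring in which the bonds change at the saddle point of this step: C1, O8, H3 and C3. How is the step drawn? The reaction reads `CC(N)(O[CH:3](C)C)[C:1](C)=[O:8]>>CC1(N)O[C:3](C)(C)[C:1]1(C)[OH:8]`. The steps of one class all share one pattern of changing bonds between the same elements; in this step a carbon-carbon bond forms, a hydrogen-oxygen bond forms, a carbon-hydrogen bond breaks and a carbon-oxygen double bond becomes a single bond; the members are steps that start from one molecule, taken from two public data sets and computed anew. In the steps of one class the same bonds change and the same ones share an atom; the members have at most 10 non-hydrogen atoms.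

What is the reactant? It is `C[C:1](=[O:8])C(C)(N)O[CH:3](C)C`, one open-chain molecule with a ketone group and an ether oxygen. An unlabelled central carbon carries four different neighbours: a methyl group, an amino group, the ether oxygen and C1.

What sits at the two carbons that become bonded? C1 is the carbonyl carbon of the ketone. Besides the central carbon, it bears a methyl group and the double-bonded O8. C3 stands on the other side of the ether oxygen and bears two methyl groups and H3.

How are these two carbons linked in the reactant? The chain between them runs from C1 to the central carbon, on to the ether oxygen, and from there to C3. No bond joins C1 and C3 directly.

Which bonds change? C3-H3 breaks and O8-H3 forms, and H3 passes from carbon to oxygen. C3-C1 forms between the two carbons. C1-O8 drops to a single bond.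

What is new in the product? The product is `C[C:3]1(C)OC(C)(N)[C:1]1(C)[OH:8]`. The new C3-C1 bond closes a ring of four atoms: C1, C3, the ether oxygen and the central carbon. C1 now bears a hydroxyl group, made up of O8 and the former H3, and C3 bears no hydrogen.

Measured from the minimum at the reactant end of the path, the two barriers share one level, B3LYP-D3(BJ)/def2-SVP, which also gave geometries and harmonic frequencies; the gas counts as ideal, 1 atm, 298.15 K; in this class one molecule passes through the saddle point. The Gibbs free energy of activation is the electronic barrier plus the changes in zero-point energy and thermal enthalpy, plus the entropy term, which is minus the temperature times the change in entropy. This step has an electronic barrier of 83.2 kcal/mol; in free energy it stands at 80.6 kcal/mol: a correction of -2.6 kcal/mol. The class is counted over 96 steps: their median correction is -2.3 kcal/mol, and four in five of them fall between -3.3 kcal/mol and -1.1 kcal/mol; the step told here lies inside that range. A margin of 1.2 kcal/mol around the electronic barrier less 2.3 kcal/mol took in at least four in five of these steps: keep it for a further step. Tried on this step: 83.2 kcal/mol with 2.3 kcal/mol taken off comes to 80.9 kcal/mol; the calculation gives 80.6 kcal/mol: 0.3 kcal/mol off, inside the margin.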